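`O=[N+]([O-])c1cccc(C[C:8]#[CH:4])c1.Cl[B:1](Cl)[Cl:9]`

C8-B1 and C4-Cl9 have to form and B1-Cl9 has to break in this reaction as drawn: `O=[N+]([O-])c1cccc(C[C:8]#[CH:4])c1.Cl[B:1](Cl)[Cl:9]>>O=[N+]([O-])c1cccc(C/[C:8](=[CH:4]/[Cl:9])[B:1](Cl)Cl)c1`. As drawn, from left to right, this step is a haloboration of an alkyne, boron and the halogen adding to one side over four centres. Partner A is `[CH:4]#[C:8]Cc1cccc([N+](=O)[O-])c1`, which bears C4 and C8, and partner B is `Cl[B:1](Cl)[Cl:9]`, which bears B1 and Cl9.

C8 carries the methylene group that links it to the ring with the nitro group, and C4 carries one hydrogen. B1 carries three chlorine atoms, and Cl9 is the one that ends up on C4. C8-C4 is drawn triple on the left and double on the right. The drawing gives boron to C8 and chlorine to C4. How far apart do these atoms stand at the saddle point, and in what sequence do the bonds change?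

The optimised structure of the transition state has lengths of 1.71 Å for C8-B1 and 2.44 Å for C4-Cl9 and 1.93 Å for B1-Cl9 at the transition state. The bond that has to break starts the path with B1-Cl9 measuring 1.75 Å at the reactant end of the path. The two new bonds end it with C8-B1 measuring 1.56 Å at the product end of the path and C4-Cl9 measuring 1.73 Å.

By bond order is meant the Wiberg bond order in the IAO basis, by charge the IAO charge, at B3LYP-D3(BJ)/def2-SVP. How far has each bond come? C8-B1 has covered 64% of the way to its product bond order at the transition state. C4-Cl9 has covered 24% of the way to its product bond order, and B1-Cl9 has covered 33% of the way to its product bond order. The three forming and breaking bonds have made 40% of their change in bond order on average, and the transition state is central. What is the sequence? Along the path C8-B1 changes before C4-Cl9, and along the path C8-B1 changes before B1-Cl9. Along the path C4-Cl9 and B1-Cl9 change together. Along the path the bonds change in one stage.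

Which partner gives electrons? In the calculation, partner A has given up 0.32 e of charge at the transition state. On C4 the charge runs from a charge of -0.23 e on C4 at the reactant end of the path to a charge of 0.02 e on C4 at the transition state. On Cl9 it runs from a charge of -0.04 e on Cl9 at the reactant end of the path to a charge of -0.14 e on Cl9 at the transition state.

The energies come next. Unless something else is named, barriers are counted from the complex of the two partners and given in free energy (low modes after Grimme, 1 M), in the gas phase, at ωB97M-V/def2-TZVP//B3LYP-D3(BJ)/def2-SVP. What does it cost to bend each partner into shape? In the computed structures, the electronic distortion energy of partner B at B3LYP-D3(BJ)/def2-SVP in the gas phase, 29.2 kcal/mol, is larger than that of partner A, 17.3 kcal/mol. Against that cost stands an electronic interaction energy of -33.6 kcal/mol between the two distorted partners at the transition state at B3LYP-D3(BJ)/def2-SVP in the gas phase.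

How high is the barrier? The calculation gives a barrier of 25.5 kcal/mol at ωB97M-V/def2-TZVP//B3LYP-D3(BJ)/def2-SVP in the gas phase, in free energy (low modes after Grimme, 1 M), above the complex of the two partners.

Where does the step end? The computed path closes with a reaction energy of -8.7 kcal/mol at ωB97M-V/def2-TZVP//B3LYP-D3(BJ)/def2-SVP in the gas phase, in free energy (low modes after Grimme, 1 M), between the minima at the two ends of the path.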